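`C[SiH:5](C)[O:8]/[CH:3]=[CH:9]\[C:6](c1ccc(C#N)cc1)=[O:2]`

Silicon Si5 carries two methyl groups and one hydrogen and sits on O8 in the reaction `C[SiH:5](C)[O:8]/[CH:3]=[CH:9]\[C:6](c1ccc(C#N)cc1)=[O:2]>>C[SiH:5](C)[O:2]/[C:6](c1ccc(C#N)cc1)=[CH:9]\[CH:3]=[O:8]`. As drawn, from left to right, this step is a 1,5-shift of a silyl group between the two oxygens of a silyl enol ether of a 1,3-dicarbonyl compound.

What links the two oxygens in the reactant? A chain of three carbons does. O8 sits on C3, C3 and C9 share a double bond, a single bond joins C9 to C6, and C6 holds O2 as the carbonyl oxygen of a ketone. C3 and C9 each carry one hydrogen. C6 carries a phenyl ring, and that ring bears a cyano group para to C6. As drawn, O8 and C6 stand cis on the C9-C3 double bond.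

Which bonds to silicon change? One bond forms and one breaks: O2-Si5 forms and O8-Si5 breaks. Si5 keeps its two methyl groups and its hydrogen.

What happens along the chain between the oxygens? Each of its four links changes its drawn order. C6-C9 rises to a double bond, and so does C3-O8. O2-C6 drops to a single bond, and C9-C3 drops to a single bond. The phenyl ring and the cyano group keep all their bonds.

What is new in the product? It is an isomer of the reactant with a silyl enol ether oxygen at O2, on the carbon that bears the phenyl ring, and an aldehyde at C3, whose oxygen O8 carries no silicon. O2 and C3 stand cis on the new double bond.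

Geometries from B3LYP-D3(BJ)/def2-SVP; on them electronic energies in the gas phase, barriers from the reactant at its lowest located minimum. At B3LYP-D3(BJ)/def2-SVP this step's barrier is 7.9 kcal/mol, at ωB97M-V/def2-TZVP 8.1 kcal/mol: a move by +0.2 kcal/mol. In its class, 96 steps computed alike, the same change comes to +0.1 kcal/mol in the median and to between -0.4 kcal/mol and +0.6 kcal/mol in eight of ten: this step lies inside that span. Between B3LYP-D3(BJ)/def2-SVP and ωB97M-V/def2-TZVP the class's median move is small, +0.1 kcal/mol: on a next step of this class computed alike it is the allowance that counts: 0.5 kcal/mol around the barrier at B3LYP-D3(BJ)/def2-SVP with the median added, as in eight of ten or more of these steps. For this step too the sum came within the allowance: 8.0 kcal/mol, 0.1 kcal/mol from its barrier at ωB97M-V/def2-TZVP; with nothing added the two barriers lie 0.2 kcal/mol apart; this step is one of the 96 steps counted.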